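`C#C[C@]12O[C@H]3OC[C@H]4C(=O)O[C@H](C[C@@]4(C)[C@@H]1[C:4]3=[O:2])[C@]2(C)O.[RuH2:1]<-1<-2(<-[P](CC[NH:5]2CC[P]1(C)C)(C)C)<-[C-]#[O+]`

The organic partner is a caged ketone, and the business end is C4, doubly bonded to O2 and sitting beside an acetal carbon, with an ethynyl group, a tertiary hydroxyl and a lactone elsewhere on the cage. The ruthenium complex meets it at that carbonyl. Here is the step: `C#C[C@]12O[C@H]3OC[C@H]4C(=O)O[C@H](C[C@@]4(C)[C@@H]1[C:4]3=[O:2])[C@]2(C)O.[RuH2:1]<-1<-2(<-[P](CC[NH:5]2CC[P]1(C)C)(C)C)<-[C-]#[O+]>>C#C[C@]12O[C@H]3OC[C@H]4C(=O)O[C@H](C[C@@]4(C)[C@@H]1[C@@H:4]3[O-:2])[C@]2(C)O.[RuH+:1]<-1<-2(<-[C-]#[O+])<-[P](C)(C)CC[NH:5]1CC[P]2(C)C`. In kind, the step is a hydride transfer from ruthenium to a carbonyl carbon, which gives an ion pair. At the start the two molecules lie together as one complex. A neural network potential named OrbMol v2 produced both geometries and energies. At the start Ru1 carries carbon monoxide and an amine pincer with two dimethylphosphino arms. Ru1 also holds H1 and another hydride, and the amine nitrogen N5 carries H5. By the drawing, C4-H1 forms, and Ru1-H1 breaks.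

The forecaster was given the structures, the type of step, the method and a remark on the start, but no number. The forecaster judged H1 loose and strongly nucleophilic, sitting opposite the other hydride on a metal kept electron rich by the phosphine arms and the amine, with carbon monoxide withdrawing only some density. It reasoned that the neighbouring acetal carbon and the strained cage activated the ketone at C4, though quaternary centres crowded one face. It expected H5 to reach for O2 as charge built there, a considerable help to the saddle point without any proton moving, and it allowed the tertiary hydroxyl a little extra help. It reasoned that separating charge in the gas phase carried a cost, but that the contact pair and the attraction between H5 and O2 recovered most of it, while the cationic metal fragment left behind was only moderately stable. It therefore expected a slightly uphill step with a modest barrier. It judged the saddle point roughly central, leaning slightly early, with the forming bond still long and Ru1-H1 stretched only moderately.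

Now the calculation. How far has the hydride travelled at the saddle point? C4-H1 stands at 1.82 Å at the saddle point; for C4-H1 in the transition structure the forecast was 1.65 Å, 0.17 Å too short. Ru1-H1 is 1.76 Å in the transition state; the guess of 1.86 Å for Ru1-H1 at the saddle point came out 0.10 Å too long. At the saddle point the angle Ru1-H1-C4 comes to 140°. At the transition state O2-C4 measures 1.23 Å, and at the saddle point Ru1-N5 reads 2.19 Å. What is the amine hydrogen doing meanwhile? N5-H5 is 1.02 Å in the transition state. At the transition state O2···H5 is 2.01 Å, and the angle N5-H5-O2 is 143° at the saddle point. No bond lengths are given for the start and the end, as too few were checked. In the final drawing, C4 carries O2 as an alkoxide, and the ruthenium cation keeps its carbon monoxide, its pincer and its other hydride. The drawing omits it, but at the end H1 is still held by Ru1 as well. At the end H5 is still on N5 and holds O2, and the two ions lie together as a pair.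

What does all this cost? OrbMol v2 approximates ωB97M-V/def2-TZVPD; a small network trained at this level on like steps corrected its electronic energies. Electronic energies contain no zero-point energy, while a hydrogen moves in this step. Energies are gas-phase electronic energy, measured from the starting form. The step has a barrier that comes to 6.2 kcal/mol. A single arrangement and conformer of the partners was followed, and a lower one may exist. The guess for the barrier, 9.0 kcal/mol, lay 2.8 kcal/mol too high. The step ends 3.6 kcal/mol below its start, and on end minus start the forecaster named 3.0 kcal/mol, which is 6.6 kcal/mol too high.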